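At the reactant end of the path, before any bond has started to change, one molecule stands alone, the left side of this reaction: `COB(OC)[C@@H:2]1[O:1][O:7][O:6][C@H:9]1C>>C/[CH:9]=[O+:6]\[O-:7].COB(OC)[CH:2]=[O:1]`. The step drawn here, read from left to right, is a cycloreversion of a primary ozonide to a carbonyl oxide and a carbonyl compound.

What does the reactant hold at this point? It is one ring of five atoms, two carbons and three oxygens. Going round the ring, the order is C2, O1, O7, O6, C9, and C9 closes back on C2. Every bond in the ring is drawn single, and no atom of the ring carries a formal charge.

What sits on the two ring carbons? C2 bears one hydrogen and a boron atom, and that boron carries two methoxy groups. C9 bears one hydrogen and a methyl group. Both carbons are drawn as stereocentres. The three oxygens carry no substituent: each has its two ring neighbours and nothing else. O1 stands next to the carbon with the boron, O6 next to the carbon with the methyl group, and O7 between O1 and O6.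

Which bonds have to break? There are two: C9-C2, the carbon-carbon bond of the ring, and O7-O1, one of the two oxygen-oxygen links. Cut in these two places, the ring falls into two fragments. One holds C2 and O1, with the hydrogen and the boron group on C2. The other holds C9, O6 and O7, with the hydrogen and the methyl group on C9.

What becomes of the bonds that remain? C9-O6 rises to a double bond, and O1-C2 rises to a double bond. The link between O6 and O7 stays in place, and O7 ends as the terminal oxygen of a chain of three atoms running from C9 through O6. As drawn, O6 carries a positive formal charge and O7 a negative one.

What stands at the product end? One product is the carbonyl oxide `C/[CH:9]=[O+:6]\[O-:7]`, in which C9 still bears its hydrogen and its methyl group. The other is the carbonyl compound `COB([CH:2]=[O:1])OC`, in which C2 still bears its hydrogen and the boron atom with its two methoxy groups.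

Energies are electronic, at B3LYP-D3(BJ)/def2-SVP in the gas phase, counted from the minimum at the reactant end of the path; how far a bond has come means the share made of its change in Wiberg bond order between the path's two ends. 16.5 kcal/mol up to the saddle point, -9.2 kcal/mol from end to end of the path. At the saddle point C9-C2 measures 1.94 Å (bond order 0.49) and O7-O1 measures 2.00 Å (bond order 0.39).

The 32 steps of its class, computed alike, have a median of 54% for how far the two breaking bonds have come at the saddle point, and eight of ten lie between 53% and 58%; here it is 54% on the mean: this step lies at that median. These steps split at their median reaction energy, -10.1 kcal/mol: the more downhill half has its saddle points at a median of 54%, the other half at 56%: in this class the bonds have come less far at the saddle points of the more downhill steps; this step is of the less downhill half. The 87 classes computed alike, cut in three by their median reaction energies: in the most downhill third (-107.9 kcal/mol to -31.5 kcal/mol) the classes' saddle points lie at a median of 27%, in the middle third at 39%, in the third at the uphill end (-9.5 kcal/mol to +39.7 kcal/mol) at 51%; this step's class, at -10.1 kcal/mol, is of the middle third; for related steps textbooks know this direction, the more downhill the earlier the saddle point, as the Hammond postulate. Over the steps of this step's class the bond in C9-C2's place is the further along at the saddle point in 0 of every 100, the one in O7-O1's place in 91; in 9 the two are level or no call can be made; for this step no call can be made.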